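Start at the reactant end of the path, before any bond has begun to change, with the reaction as drawn: `CC(C)(C)[C:10]1=[CH:8][CH2:7][CH:3]=[CH:1][CH2:9]1>>CC(C)(C)[c:10]1[cH:8][cH:7][cH:3][cH:1][cH:9]1.[H][H]`. As drawn, from left to right, this step is a loss of dihydrogen from a cyclohexa-1,4-diene to an arene.

The starting material is `CC(C)(C)[C:10]1=[CH:8][CH2:7][CH:3]=[CH:1][CH2:9]1`, a six-membered carbon ring with two double bonds, C8-C10 and C1-C3. Between these two double bonds stand the two ring methylene carbons, C7 and C9, across the ring from each other. Each of them carries two hydrogens, and one of each pair is named here after its carbon: H7 on C7 and H9 on C9. The ring carbons C8, C3 and C1 carry one hydrogen each. C10 carries none, and bears instead the tert-butyl group, a quaternary carbon with three methyl groups on it. That group is the one substituent on the ring. It sits on C10, one of the ring carbons whose bonds change order, and C10 stands right next to C9, one of the two carbons that give up a hydrogen. The neighbours of C7 are C8 and C3, so the tert-butyl group is two ring bonds away from C7.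

On the right of the arrow stand the arene `CC(C)(C)[c:10]1[cH:8][cH:7][cH:3][cH:1][cH:9]1`, which is tert-butylbenzene, and the hydrogen molecule `[H][H]`. The tert-butyl group is still on C10, and none of its bonds is among those that change. C7 and C9 each keep their unnamed hydrogen, so five ring carbons now carry one hydrogen each and the sixth carries the tert-butyl group.

Counting the bonds, two break, H7-C7 and C9-H9, and one new bond forms, H7-H9, in the same step. The ring bonds C7-C8, C7-C3, C10-C9 and C9-C1, all drawn single in the diene, gain double-bond character. C8-C10 and C1-C3 stand as the two double bonds of the diene, and in the arene they are ring bonds like the other four. The three bonds to watch along the path are H7-C7, C9-H9 and H7-H9.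

Counted from the minimum at the reactant end of the path, the energies are electronic, at B3LYP-D3(BJ)/def2-SVP in the gas phase; how far a bond has come is measured by the share made of its change in Wiberg bond order from end to end of the path. This step's barrier is 45.0 kcal/mol and its reaction energy -3.1 kcal/mol. The saddle point in numbers: H7-H9 1.03 Å (bond order 0.43), H7-C7 1.50 Å (bond order 0.46) and C9-H9 1.50 Å (bond order 0.46). At the saddle point the three forming and breaking bonds have come 48% of their way on the mean; its class, 45 steps computed alike, has a median of 47%, with eight of ten from 46% to 48%: this step lies at the upper edge of that span. Halved at the median of their reaction energies, -3.4 kcal/mol, these steps show a median of 46% at the saddle points of the more downhill half and of 48% in the other half: in this class the bonds have come less far at the saddle points of the more downhill steps; this step is of the less downhill half. Three classes, computed alike and ordered by their median reaction energies, each with that median and, behind it, the median of how far the bonds have come at its saddle points: a 1,3-dipolar cycloaddition of a nitrile sulfide to an alkyne, 205 steps: -75.4 kcal/mol, 18%; a rearrangement of an isocyanide to a nitrile, 195 steps: -19.3 kcal/mol, 61%; this step's class, 45 steps: -3.4 kcal/mol, 47%.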